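As drawn in `FC(F)(F)c1ccc([C@@H:6]([CH:1]=[CH2:2])[O:8][C:7](C(Cl)(Cl)Cl)=[NH:4])cc1>>FC(F)(F)c1ccc(/[CH:6]=[CH:1]/[CH2:2][NH:4][C:7](C(Cl)(Cl)Cl)=[O:8])cc1`, the carbon C6 carries one hydrogen, a benzene ring with a trifluoromethyl group para to it, a vinyl group made of C1 and C2, and the oxygen O8. As drawn, from left to right, this step is a [3,3]-sigmatropic rearrangement of an allylic imidate to an amide (the Overman type).

O8 links C6 to C7, the central carbon of the imidate unit. C7 carries a trichloromethyl group and is double-bonded to N4, which bears one hydrogen. C1 bears one hydrogen, and C2 is the methylene end of the vinyl group. The reacting atoms form a chain that runs from N4 through C7, O8, C6 and C1 to C2, six atoms in all, and its two ends, N4 and C2, are unbonded in the reactant.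

N4-C2 forms and O8-C6 breaks. The other four bonds on the chain change their order: C7-O8 rises to a double bond, C6-C1 rises to a double bond, N4-C7 drops to a single bond, and C1-C2 drops to a single bond. At the saddle point the reacting atoms form a ring of six atoms, a chair. No bond of the benzene ring, the trifluoromethyl group or the trichloromethyl group is among those that change.

New in the product are an amide, with O8 as its carbonyl oxygen and N4 still bearing one hydrogen, and a trans alkene between C6 and C1, with the benzene ring on C6 and the methylene C2, now bonded to N4, on C1. C6, a stereocentre in the reactant, is a stereocentre no more.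

Geometries from B3LYP-D3(BJ)/def2-SVP; on them electronic energies in the gas phase, barriers from the reactant at its lowest located minimum. +6.9 kcal/mol: by so much this step's barrier moves from B3LYP-D3(BJ)/def2-SVP, 27.4 kcal/mol, to ωB97M-V/def2-TZVP, 34.3 kcal/mol. Among the 122 steps of its class computed alike the median move is +5.6 kcal/mol; between +4.3 kcal/mol and +6.9 kcal/mol lie eight of ten: this step lies at the upper edge of that span. Add the class's median to a barrier at B3LYP-D3(BJ)/def2-SVP: in eight of ten or more of these steps the sum lay within 1.3 kcal/mol of the barrier at ωB97M-V/def2-TZVP; on a next step of the class allow for as much. On this step itself 27.4 kcal/mol with the median added gives 33.0 kcal/mol, 1.3 kcal/mol from the 34.3 kcal/mol at ωB97M-V/def2-TZVP: within that allowance; with nothing added the two barriers lie 6.9 kcal/mol apart; this step is itself among the 122 steps counted.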